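Six atoms make up the ring in which the bonds change at the saddle point of `[H]/[N:8]=[CH:5]/[C:3]1(N)[CH2:1][C:7]1(C)O>>C/[C:7](O)=[CH:1]\[C:3](N)=[CH:5]/[NH2:8]`: H1, C1, C7, C3, C5 and N8, in that sequence around the ring.

Which atoms stand where in the reactant as drawn? C1, C3 and C7 close a three-membered carbon ring. C1 is its methylene corner and carries H1. C3 bears an amino group and C5, and C5 has a double bond to N8. C7 bears a methyl group and a hydroxyl group.

Which bonds change on the way to the open chain on the right? C1-H1 breaks and N8-H1 forms, so H1 passes from carbon to nitrogen. C7-C3 breaks, and the three-membered ring is gone. C7-C1 rises to a double bond, C3-C5 rises to a double bond, and N8-C5 drops to a single bond.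

On which structures do the energies rest? The saddle point and the minima on both sides were optimised at B3LYP-D3(BJ)/def2-SVP. Every other level here is a single point on those geometries. Two questions are open: how high is the barrier at each level, and how far does the number differ from one level to the next?

What follows is electronic energy at B3LYP-D3(BJ)/def2-SVP in the gas phase wherever nothing else is named, with each barrier counted from the minimum at the reactant end of the path.

How high does the saddle point stand above the reactant? The calculation finds a 44.8 kcal/mol barrier in electronic energy above the minimum at the reactant end of the path at B3LYP-D3(BJ)/def2-SVP in the gas phase. The step as a whole carries a -11.0 kcal/mol reaction energy in electronic energy between the minima at the two ends of the path at B3LYP-D3(BJ)/def2-SVP in the gas phase.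

What does M06-2X/def2-TZVP give for this step? Its single point yields a 48.3 kcal/mol barrier in electronic energy above the minimum at the reactant end of the path at M06-2X/def2-TZVP//B3LYP-D3(BJ)/def2-SVP in the gas phase. For the two ends of the path it yields a -8.9 kcal/mol reaction energy in electronic energy between the minima at the two ends of the path at M06-2X/def2-TZVP//B3LYP-D3(BJ)/def2-SVP in the gas phase. How large is the shift? Set against B3LYP-D3(BJ)/def2-SVP, M06-2X/def2-TZVP//B3LYP-D3(BJ)/def2-SVP raises the barrier, counted from the minimum at the reactant end of the path, by 3.5 kcal/mol, both in electronic energy in the gas phase.

And ωB97M-V/def2-TZVP, the remaining level? For the saddle point the computed value is a 48.3 kcal/mol barrier in electronic energy above the minimum at the reactant end of the path at ωB97M-V/def2-TZVP//B3LYP-D3(BJ)/def2-SVP in the gas phase. Between reactant and product stands a -8.3 kcal/mol reaction energy in electronic energy between the minima at the two ends of the path at ωB97M-V/def2-TZVP//B3LYP-D3(BJ)/def2-SVP in the gas phase. What is the shift here? Set against B3LYP-D3(BJ)/def2-SVP, ωB97M-V/def2-TZVP//B3LYP-D3(BJ)/def2-SVP raises the barrier, counted from the minimum at the reactant end of the path, by 3.5 kcal/mol, both in electronic energy in the gas phase.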